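Start with what the drawings show. Carbon monoxide, `[C-:7]#[O+:2]`, has only two atoms, C7 and O2, drawn with a triple bond and opposite formal charges. Its partner, `[H]/N=[C:8](/[NH:9]O)C(=O)O`, is built around one carbon, C8. That carbon carries three things: a double bond to an imine nitrogen that bears a hydrogen, a carboxylic acid group, and the nitrogen N9, which itself holds one hydrogen and a hydroxyl group.

In the product, `[H]/N=[C:8](\C(=O)O)[C:7](=[O:2])[NH:9]O`, C7 sits between C8 and N9. Read as bonds, C7-C8 forms and N9-C7 forms, while N9-C8 breaks. The link from C7 to O2, drawn triple in carbon monoxide, is drawn as a carbonyl double bond in the product. The imine and the acid group on C8 are drawn the same on both sides, as is the hydroxyl group on N9. So this is an insertion of one carbon atom into a carbon-nitrogen single bond, all in one step.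

At the saddle point C7, C8 and N9 form a three-membered ring, and O2 hangs outside it on C7.

How high is the barrier for pushing a carbon atom into that bond, and how does the number differ with the level chosen for the energy? One convention comes before any value: unless something else is named, an energy here is an electronic energy at B3LYP-D3(BJ)/def2-SVP in the gas phase, and a barrier is counted from the separated molecules. The saddle point and the minima on both sides were optimised at B3LYP-D3(BJ)/def2-SVP, and every other level is a single point on those structures.

For this insertion, the barrier in electronic energy above the separated molecules in the gas phase, always with the saddle point and the minima on both sides as optimised at B3LYP-D3(BJ)/def2-SVP, comes to 59.8 kcal/mol at B3LYP-D3(BJ)/def2-SVP, 63.1 kcal/mol at B3LYP/def2-SVP, 68.4 kcal/mol at M06-2X/def2-TZVP and 68.9 kcal/mol at ωB97M-V/def2-TZVP.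

Now the shifts, taking the levels one by one. With the basis set kept, set against B3LYP-D3(BJ)/def2-SVP, B3LYP/def2-SVP//B3LYP-D3(BJ)/def2-SVP raises the barrier, counted from the separated molecules, by 3.3 kcal/mol, both in electronic energy in the gas phase. Next comes a level with another basis set: set against B3LYP-D3(BJ)/def2-SVP, M06-2X/def2-TZVP//B3LYP-D3(BJ)/def2-SVP raises the barrier, counted from the separated molecules, by 8.7 kcal/mol, both in electronic energy in the gas phase. For the remaining level, set against B3LYP-D3(BJ)/def2-SVP, ωB97M-V/def2-TZVP//B3LYP-D3(BJ)/def2-SVP raises the barrier, counted from the separated molecules, by 9.1 kcal/mol, both in electronic energy in the gas phase.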